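`O=[c:8]1[nH]c[cH:1][nH:7]1`

Note to self on the ring where the bonds change: at the saddle point the reacting atoms C1, H1 and N7 form a ring of three atoms. That is the whole event, a hydrogen hopping between two neighbours in the five-membered ring.

The reactant is `O=c1[nH]cc[nH]1`, with labels `O=[c:8]1[nH]c[cH:1][nH:7]1`. C1 is a ring carbon carrying H1, and N7 is the ring nitrogen next to it, already holding a hydrogen of its own and joined on its other side to the carbonyl carbon C8. In the step, C1-H1 breaks and N7-H1 forms. The product `O=[C:8]1NC=[C-:1][NH2+:7]1` is drawn with a negative formal charge on C1 and a positive one on N7, which now carries two hydrogens. No atom leaves the molecule, and the ring skeleton stays connected as it was.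

The saddle point and the minima on both sides of it were optimised at B3LYP-D3(BJ)/def2-SVP; the other levels are single points on those geometries. Questions to keep in view: how high is the climb for this hydrogen shift, and how much does the number move when the level changes?

Convention for these notes: energies are given in electronic energy at B3LYP-D3(BJ)/def2-SVP in the gas phase, unless something else is named, and a barrier is counted from the minimum at the reactant end of the path. For the shift of H1 from C1 to N7, the calculation gives that the barrier in electronic energy above the minimum at the reactant end of the path in the gas phase, always with the saddle point and the minima on both sides as optimised at B3LYP-D3(BJ)/def2-SVP, comes to 92.3 kcal/mol at B3LYP-D3(BJ)/def2-SVP, 92.5 kcal/mol at B3LYP/def2-SVP and 90.4 kcal/mol at ωB97M-V/def2-TZVP.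

The reaction energies get their own paragraph. At the geometry's own level the calculation gives a reaction energy of 74.6 kcal/mol in electronic energy between the minima at the two ends of the path at B3LYP-D3(BJ)/def2-SVP in the gas phase. Leaving out the dispersion term gives a reaction energy of 75.0 kcal/mol in electronic energy between the minima at the two ends of the path at B3LYP/def2-SVP//B3LYP-D3(BJ)/def2-SVP in the gas phase. The third level gives a reaction energy of 70.6 kcal/mol in electronic energy between the minima at the two ends of the path at ωB97M-V/def2-TZVP//B3LYP-D3(BJ)/def2-SVP in the gas phase.

Now the shifts of the barrier against the geometry's own level, same order. For the dispersion term, at B3LYP-D3(BJ)/def2-SVP, in electronic energy, the D3(BJ) dispersion term moves the barrier, counted from the minimum at the reactant end of the path, by 0.2 kcal/mol, which counts as about the same. For the third level, going from B3LYP-D3(BJ)/def2-SVP to ωB97M-V/def2-TZVP//B3LYP-D3(BJ)/def2-SVP, in electronic energy in the gas phase, lowers the barrier, counted from the minimum at the reactant end of the path, by 1.9 kcal/mol.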